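Student: If you see only the drawn structures of this carbon dioxide loss, how high a barrier and what kind of transition state do you arrive at, and what does the calculation say?

Let us begin with what the forecaster could see, and what not. It had the labelled reaction, `C=[C:7](C)[O:4][C:3](=O)[NH2:8]>>C=[C:7](C)[NH2:8].O=[C:3]=[O:4]`, the bonds that change, the method and the medium. It had no energy, no length and no bond order from the calculation. The drawing itself tells a good deal. In the reactant `C=[C:7](C)[O:4][C:3]([NH2:8])=O` the vinylic carbon C7 carries a methyl group and the oxygen O4. O4 is bonded to the carbonyl carbon C3, and C3 carries the amino nitrogen N8. In the products N8 sits on C7, and C3 and O4 leave as part of carbon dioxide. So C7-N8 forms, while C7-O4 breaks and C3-N8 breaks. The reacting atoms C7, O4, C3 and N8 close a ring of four atoms at the transition state.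

Now the reasoning from the structures alone. The forecaster pictured the amino group hopping from C3 to C7 in a single event. It reasoned that C7-O4 would have to be stretched heavily before the new bond to nitrogen could repay anything, so the cost should be high. The forecaster argued that the stability of carbon dioxide would help only the product side and should leave the ridge untouched. The methyl group on C7 was expected to matter hardly at all. For the geometry, the forecaster thought that C3-N8 would resist rupture through its partial double-bond character, so it should be elongated yet still intact. The new C7-N8 contact was expected to be still long and only partly made. The forecaster assumed that the small ring would push both distances into one common window. The forecaster judged that bond making and bond breaking would be intertwined, so the saddle point should lie midway along the path.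

Then the computed structure, starting with the new bond. The optimised saddle point has C7-N8 measuring 1.85 Å at the transition state, against C7-N8 measuring 1.40 Å at the product end of the path. For this distance, the blind forecast of 2.00 Å for C7-N8 at the transition state was 0.15 Å too long, which counts as a hit. The carbamate bond to nitrogen comes next: it begins with C3-N8 measuring 1.37 Å at the reactant end of the path, and the saddle point shows C3-N8 measuring 1.51 Å at the transition state. The forecast of 1.85 Å for C3-N8 was 0.34 Å too long. The third bond of the ring starts with C7-O4 measuring 1.39 Å at the reactant end of the path and arrives at C7-O4 measuring 1.81 Å at the transition state.

How far has each bond come? A word on the measure is needed here: the charges are IAO charges and the bond orders are of Wiberg's kind, in the IAO basis, at B3LYP-D3(BJ)/def2-SVP. By that measure C7-N8 has covered 47% of the way to its product bond order at the transition state, and C7-O4 has covered 51% of the way to its product bond order. For the carbamate bond, C3-N8 has covered 30% of the way to its product bond order. In the calculation, on average the three forming and breaking bonds stand at 43% of their change in bond order. As to where the saddle point lies on the path, the blind forecast that the transition state would be central holds: the saddle point is central.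

Finally the height of the ridge. The convention comes before the number: barriers are counted from the minimum at the reactant end of the path; unless something else is named they are given in electronic energy, in the gas phase, at ωB97M-V/def2-TZVP//B3LYP-D3(BJ)/def2-SVP. The two ends of the path are separated by a reaction energy of -11.2 kcal/mol in electronic energy between the minima at the two ends of the path at ωB97M-V/def2-TZVP//B3LYP-D3(BJ)/def2-SVP in the gas phase. The climb from the carbamate comes out as a 60.0 kcal/mol barrier in electronic energy above the minimum at the reactant end of the path at ωB97M-V/def2-TZVP//B3LYP-D3(BJ)/def2-SVP in the gas phase. On that energy, the blind forecast of 52.0 kcal/mol for the barrier in electronic energy above the minimum at the reactant end of the path at ωB97M-V/def2-TZVP//B3LYP-D3(BJ)/def2-SVP in the gas phase was 8.0 kcal/mol too low.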